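`C[n:7]1[n:5][n:4][c:8](-c2cccc(Cl)c2)[n:1]1`

A: Start with the drawing. The five-membered ring carries a methyl group on N7 and a chlorophenyl group on C8, and N1 sits between those two atoms.

B: And the whole step?

A: Here it is: `C[n:7]1[n:5][n:4][c:8](-c2cccc(Cl)c2)[n:1]1>>C[N-:7][N+:1]#[C:8]c1cccc(Cl)c1.[N:5]#[N:4]`.

B: What kind of step is that?

A: The step drawn here, read from left to right, is a loss of dinitrogen from a 2,5-disubstituted tetrazole to a nitrile imine.

B: Which bonds go?

A: C8-N4 and N7-N5 break. N5 and N4 leave as dinitrogen, and N1 stays joined to C8 and N7.

B: What would one have expected of the climb, from the structures alone?

A: The forecaster reasoned that breaking two ring bonds would cost a great deal before the new triple bond could pay anything back. It thought the aryl group would help by spreading the developing dipole. It took the methyl group to stabilise the negative end slightly, probably mistakenly, since methyl is a weak electron donor, and it thought the meta chlorine should do little either way. The forecaster concluded that these effects would ease the climb only modestly.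

B: And the balance of the step?

A: Dinitrogen should repay a great deal, but the forecaster judged that the reactive dipole and the lost ring would cost more. It expected the electronic energy to end uphill.

B: Then how high is the climb?

A: Energies are given in electronic energy at ωB97M-V/def2-TZVP//B3LYP-D3(BJ)/def2-SVP in the gas phase, unless something else is named, and a barrier is counted from the reactant at its lowest located minimum. The calculation finds a barrier of 52.3 kcal/mol in electronic energy above the reactant at its lowest located minimum at ωB97M-V/def2-TZVP//B3LYP-D3(BJ)/def2-SVP in the gas phase. The blind forecast of 38.0 kcal/mol for the barrier in electronic energy above the reactant at its lowest located minimum at ωB97M-V/def2-TZVP//B3LYP-D3(BJ)/def2-SVP in the gas phase lies 14.3 kcal/mol under the calculated value.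

B: Take it through the kinds of energy.

A: Zero-point energy leads to a barrier of 48.4 kcal/mol in electronic energy with zero-point energy above the reactant at its lowest located minimum at ωB97M-V/def2-TZVP//B3LYP-D3(BJ)/def2-SVP in the gas phase. The next kind counts the heat taken up at constant pressure in passing from the reactant to the saddle point. Enthalpy gives a barrier of 49.2 kcal/mol in enthalpy above the reactant at its lowest located minimum at ωB97M-V/def2-TZVP//B3LYP-D3(BJ)/def2-SVP in the gas phase.

B: Free energy?

A: The harmonic treatment gives a barrier of 47.4 kcal/mol in free energy (harmonic, 1 atm) above the reactant at its lowest located minimum at ωB97M-V/def2-TZVP//B3LYP-D3(BJ)/def2-SVP in the gas phase. The change of standard state gives a barrier of 47.4 kcal/mol in free energy (harmonic, 1 M) above the reactant at its lowest located minimum at ωB97M-V/def2-TZVP//B3LYP-D3(BJ)/def2-SVP in the gas phase.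

B: And the low modes?

A: Their treatment brings a barrier of 47.7 kcal/mol in free energy (low modes after Grimme, 1 atm) above the reactant at its lowest located minimum at ωB97M-V/def2-TZVP//B3LYP-D3(BJ)/def2-SVP in the gas phase. The other standard state brings a barrier of 47.7 kcal/mol in free energy (low modes after Grimme, 1 M) above the reactant at its lowest located minimum at ωB97M-V/def2-TZVP//B3LYP-D3(BJ)/def2-SVP in the gas phase.

B: What happens with other levels on the same structures?

A: Keeping the structures of the saddle point and of the minima on both sides as B3LYP-D3(BJ)/def2-SVP gave them, the barrier in electronic energy above the reactant at its lowest located minimum in the gas phase is 44.4 kcal/mol at B3LYP-D3(BJ)/def2-SVP, 50.9 kcal/mol at M06-2X/6-311+G(d,p), 51.2 kcal/mol at M06-2X/def2-TZVP and 52.3 kcal/mol at ωB97M-V/def2-TZVP.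

B: Set against the level of the geometries?

A: In electronic energy in the gas phase, the change from B3LYP-D3(BJ)/def2-SVP to M06-2X/6-311+G(d,p)//B3LYP-D3(BJ)/def2-SVP raises the barrier, counted from the reactant at its lowest located minimum, by 6.5 kcal/mol. Likewise, in electronic energy in the gas phase, the change from B3LYP-D3(BJ)/def2-SVP to M06-2X/def2-TZVP//B3LYP-D3(BJ)/def2-SVP raises the barrier, counted from the reactant at its lowest located minimum, by 6.8 kcal/mol.

B: And a continuum solvent?

A: There are two solvents, with two models each. Going from the gas phase to a conductor-like polarizable continuum model of acetonitrile at B3LYP-D3(BJ)/def2-SVP, in electronic energy, raises the barrier, counted from the reactant at its lowest located minimum, by 3.2 kcal/mol. With the other model, going from the gas phase to the SMD (solvation model based on density) continuum model of acetonitrile at B3LYP-D3(BJ)/def2-SVP, in electronic energy, raises the barrier, counted from the reactant at its lowest located minimum, by 4.4 kcal/mol. For the second solvent, going from the gas phase to a conductor-like polarizable continuum model of toluene at B3LYP-D3(BJ)/def2-SVP, in electronic energy, raises the barrier, counted from the reactant at its lowest located minimum, by 1.8 kcal/mol. Its other model completes the set: going from the gas phase to the SMD (solvation model based on density) continuum model of toluene at B3LYP-D3(BJ)/def2-SVP, in electronic energy, raises the barrier, counted from the reactant at its lowest located minimum, by 2.8 kcal/mol.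

B: Where does the step lead?

A: The step has a reaction energy of 28.4 kcal/mol in electronic energy between the minima at the two ends of the path at ωB97M-V/def2-TZVP//B3LYP-D3(BJ)/def2-SVP in the gas phase. The geometry's own level gives a reaction energy of 25.9 kcal/mol in electronic energy between the minima at the two ends of the path at B3LYP-D3(BJ)/def2-SVP in the gas phase. The separated fragments show a reaction energy of 29.0 kcal/mol in electronic energy between the separate, relaxed molecules of the two sides at ωB97M-V/def2-TZVP//B3LYP-D3(BJ)/def2-SVP in the gas phase. The blind forecast of 12.0 kcal/mol for the reaction energy in electronic energy between the separate, relaxed molecules of the two sides at ωB97M-V/def2-TZVP//B3LYP-D3(BJ)/def2-SVP in the gas phase lies 17.0 kcal/mol under the calculated value.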